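The question is which bonds change in the step `COC(=O)[C:7](C)=[N+:9]=[N-:4].C1[CH:3]=[CH:1]1>>COC(=O)[C@:7]1(C)[N:9]=[N:4][C@@H:1]2C[C@H:3]12` and how high its barrier stands.

Two bonds have to be made, C7-C3 and N4-C1, and nothing has to be broken as drawn: C7-N9 drops to a single bond, and C3-C1 drops to a single bond. On the left stands the diazo ester `COC(=O)[C:7](C)=[N+:9]=[N-:4]`. Its carbon C7 carries a methyl group and the ester group and is joined by a double bond to N9, which bears the formal positive charge. N9 is in turn joined by a double bond to the terminal atom N4, which bears the formal negative charge. The other reactant is cyclopropene, `[CH:1]1=[CH:3]C1`, a ring of three carbons in which C3 and C1 share the double bond and the third carbon is a methylene group.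

The two ends of the diazo unit, C7 and N4, meet the two ends of that double bond: C7 bonds to C3, and N4 bonds to C1. C7, C3 and C1 each take on a fourth neighbour, and N4, which has N9 as its sole neighbour on the left, takes on C1 as its second. N9 takes on no new neighbour and stays between C7 and N4.

The product `COC(=O)[C@:7]1(C)[N:9]=[N:4][C@@H:1]2C[C@@H:3]21` is a bicycle. A five-membered ring of C7, N9, N4, C1 and C3 carries a double bond between N9 and N4 and shares the C3-C1 bond with the three-membered ring, whose methylene carbon bridges C1 and C3. Neither nitrogen carries a formal charge in the product, and C7, C1 and C3 are stereocentres as drawn. Both new bonds arise in the same step, and in the transition state the ester carbonyl group is s-trans to the C7-N9 double bond, with the reacting atoms in a ring of five atoms.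

Energies are electronic, at B3LYP-D3(BJ)/def2-SVP; the barrier is counted from the complex of the two partners; each number in a solvent rests on single points at the gas-phase geometries and is set against the gas phase; 0.5 kcal/mol or less counts as about the same. The calculation gives this step a barrier of 12.2 kcal/mol in the gas phase. Acetonitrile leaves the barrier unchanged to the tenth of a kcal/mol in the conductor-like model and lowers it by 0.2 kcal/mol in SMD: both count as about the same as in the gas phase. The ester group on C7 and the methylene carbon keep all their bonds as drawn. Toluene leaves the barrier unchanged to the tenth of a kcal/mol in the conductor-like model and raises it by 0.1 kcal/mol in SMD: both count as about the same as in the gas phase. Acetonitrile and toluene leave the barrier about where the other does, 0.0 kcal/mol apart, both in the conductor-like model. Charges are IAO charges. The labelled atoms are the diazo carbon C7, the two nitrogens N9 and N4, and the two ring carbons C3 and C1 of the double bond; at them C7-C3 and N4-C1 form, while C7-N9 and C3-C1 each drop to a single bond. The labelled atoms bear 0.15 e less charge, whatever its sign, at the transition state than at the reactant end of the path. In every 100 steps computed alike whose labelled atoms bear over 0.10 e less charge, signs aside, at the transition state, acetonitrile in the conductor-like model lowers the barrier in 31, raises it in 34 and leaves it about the same in 35: this step belongs to the 35 with about the same barrier; in SMD acetonitrile leaves this step's barrier about the same.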